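Which nitrogen of the azide ends up on the carbon that carries the oxygen? Start with the two partners, the azide `CS(=O)(=O)N=[N+]=[N-]` and the vinyl ether `C=COC(C)C`. Put labels on the azide and you get `CS(=O)(=O)[N:2]=[N+:1]=[N-:5]`. N2 carries the methylsulfonyl group, N1 stands in the middle, and N5 is the bare terminal nitrogen. Now label the vinyl ether, `CC(C)O[CH:6]=[CH2:9]`. C6 carries the isopropoxy oxygen, and C9 is the bare methylene end.

What has to happen? Each end of the azide must bond to one end of the carbon-carbon double bond, and a ring closes. How many atoms does that ring hold? Five: three nitrogens and two carbons. How many ways can you pair the ends? Two, and each has a name.

The path called substituted carbon at substituted nitrogen is drawn like this: `CS(=O)(=O)[N:2]=[N+:1]=[N-:5].CC(C)O[CH:6]=[CH2:9]>>CC(C)O[C@H:6]1[N:2](S(C)(=O)=O)[N:1]=[N:5][CH2:9]1`. Here N2-C6 and N5-C9 form, and the product is `CC(C)O[C@@H]1CN=NN1S(C)(=O)=O`. In this ring, the nitrogen with the sulfonyl group is bonded directly to the carbon with the oxygen.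

The path called substituted carbon at terminal nitrogen crosses the pairing: `CS(=O)(=O)[N:2]=[N+:1]=[N-:5].CC(C)O[CH:6]=[CH2:9]>>CC(C)O[C@H:6]1[N:5]=[N:1][N:2](S(C)(=O)=O)[CH2:9]1`. Here N2-C9 and N5-C6 form, and the product is `CC(C)O[C@@H:6]1[CH2:9][N:2](S(C)(=O)=O)[N:1]=[N:5]1`. In this ring, the nitrogen with the sulfonyl group is bonded to the methylene carbon, and the carbon with the oxygen is bonded to the bare nitrogen. On both paths the carbon-carbon double bond drops to a single bond, and so does N2-N1.

A word on terms: the charges are IAO charges and the bond orders are of Wiberg's kind, in the IAO basis, at B3LYP-D3(BJ)/def2-SVP. That leaves you three questions. How far have the new bonds come at each transition state? How high is each barrier? And in what do the two transition states differ?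

Take the pairing of substituted carbon with substituted nitrogen. In its ring of five reacting atoms, the optimised structure has lengths of 2.42 Å for N2-C6 and 2.06 Å for N5-C9 at the transition state of the substituted carbon at substituted nitrogen path. Which of the two new bonds has come further? At the transition state of the substituted carbon at substituted nitrogen path, N5-C9 is further along than N2-C6.

Now cross the pairing and read the same two kinds of contact. N2-C9 at the transition state of the substituted carbon at terminal nitrogen path, 2.09 Å, is shorter than N5-C6, 2.16 Å. Where on the way from the reactants do these two saddle points stand? The transition state is early in both paths.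

Next come the heights. From here on, what follows is electronic energy at ωB97M-V/def2-TZVP on geometries from B3LYP-D3(BJ)/def2-SVP in the gas phase, with each barrier counted from the separated molecules, wherever nothing else is named. How high is each barrier, then? In the calculation, from the substituted carbon at terminal nitrogen path to the substituted carbon at substituted nitrogen path the barrier in electronic energy above the separated molecules at ωB97M-V/def2-TZVP//B3LYP-D3(BJ)/def2-SVP in the gas phase goes down by 10.8 kcal/mol, from 23.4 kcal/mol to 12.6 kcal/mol. Where does that leave the fork? The substituted carbon at substituted nitrogen path is favoured over the substituted carbon at terminal nitrogen path, of the paths computed.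

What do you see at the level used for the geometries? The barrier in electronic energy above the separated molecules at B3LYP-D3(BJ)/def2-SVP in the gas phase on the substituted carbon at terminal nitrogen path, 14.6 kcal/mol, is higher than that on the substituted carbon at substituted nitrogen path, 3.9 kcal/mol. Now the two products, each measured against the starting molecules. The reaction energy in electronic energy between the separate, relaxed molecules of the two sides at ωB97M-V/def2-TZVP//B3LYP-D3(BJ)/def2-SVP in the gas phase on the substituted carbon at substituted nitrogen path, -30.9 kcal/mol, is lower than that on the substituted carbon at terminal nitrogen path, -28.3 kcal/mol.

Last, go back to the transition states and look at where the charge sits. Begin with N2, the atom that carries the sulfonyl group on both paths. The charge on N2 at the transition state of the substituted carbon at substituted nitrogen path, -0.55 e, is more negative than that at the transition state of the substituted carbon at terminal nitrogen path, -0.46 e. What about the other end of the azide? The charge on N5 at the transition state of the substituted carbon at substituted nitrogen path, -0.11 e, is more positive than that at the transition state of the substituted carbon at terminal nitrogen path, -0.15 e.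

Turn to the two carbons of the vinyl ether. On the one pairing the computed structure carries 0.14 e on C6 at the transition state of the substituted carbon at substituted nitrogen path and -0.33 e on C9. On the crossed pairing the same two carbons carry 0.07 e on C6 at the transition state of the substituted carbon at terminal nitrogen path and -0.28 e on C9. Does the charge on N2 go along with the barrier here? In this pair the lower barrier in electronic energy above the separated molecules at ωB97M-V/def2-TZVP//B3LYP-D3(BJ)/def2-SVP in the gas phase goes with the more negative charge on N2 at the transition state.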